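Which groups sit at the reacting atoms of `C[C:2]1=[C:6](C)[C@H:9](C2OCCO2)[C:1]1=O>>C[C:2](/[C:6](C)=[CH:9]/C1OCCO1)=[C:1]=O`? C2 and C6 each bear a methyl group, and a double bond joins them. C1 is the carbonyl carbon, double-bonded to oxygen. C9 bears one hydrogen and a dioxolane ring, attached through the ring carbon that lies between the two oxygens, and C9 is drawn as a stereocentre.

What kind of step is this? As drawn, from left to right, this step is an electrocyclic ring opening of a cyclobutenone to a vinylketene.

What is each molecule? The reactant holds two rings: the cyclobutenone ring has four members, all carbon, and the dioxolane ring has five, two of them oxygen. The product holds the dioxolane ring alone. Its carbon chain is open and ends in a ketene unit, whose central carbon is doubly bonded to oxygen and to its carbon neighbour.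

Which bonds change? C1-C9 breaks, and the four-membered ring opens there. No two atoms that stand apart in the reactant become bonded in the product. C1-C2 rises to a double bond, and C1 is then the central carbon of the ketene unit. C6-C9 rises to a double bond, and C9 is then an alkene carbon. C2-C6 drops to a single bond, which links the ketene unit to the alkene.

The two levels differ in how the energy is computed, not in the structures: the geometries are those of B3LYP-D3(BJ)/def2-SVP; electronic energies in the gas phase are used throughout; reaction energies are differences between the reactant and the product, each at its lowest located minimum. This step's reaction energy is 6.9 kcal/mol at B3LYP-D3(BJ)/def2-SVP and 4.0 kcal/mol at B3LYP-D3(BJ)/def2-TZVP, a shift of -2.9 kcal/mol. Over 919 counted steps of this class, the shift has a median of -1.8 kcal/mol, eight of ten from -2.9 kcal/mol to -0.7 kcal/mol; this step is among those counted and lies at the lower end of that span. On a further step of the class, take 1.8 kcal/mol off its reaction energy at B3LYP-D3(BJ)/def2-SVP to estimate the one at B3LYP-D3(BJ)/def2-TZVP, usually to within 1.1 kcal/mol, as far as that span reaches from the median; what the margin covers is the shift's spread among the counted steps, not the error of either level. On this step: 6.9 kcal/mol less 1.8 kcal/mol gives 5.1 kcal/mol, where B3LYP-D3(BJ)/def2-TZVP gives 4.0 kcal/mol, 1.1 kcal/mol away, inside the margin.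

How often such an estimate holds was counted on some computed cases of the class; for further cases it may hold less often.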